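An exam answer opens with the bonds, and the step under study is this one: `[RhH:3]<-1(<-[C-]#[O+])(<-[P](C(C)C)(C(C)C)C(C)C)(<-[CH2:4]=[CH:2]1CCN(c1c(Br)cccc1Br)C1=NCCN1)<-[C-]#[O+]>>[Rh:3](<-[C-]#[O+])([C@H:2]([CH3:4])CCN(C1NCCN=1)c1c(Br)cccc1Br)(<-[P](C(C)C)(C(C)C)C(C)C)<-[C-]#[O+]`. As drawn, C4-H3 forms, and Rh3-H3 and Rh3-C4 break. The neural network potential OrbMol v2 provided both geometries and energies. Reading the metal centre comes next. In the starting complex Rh3 carries triisopropylphosphine and two carbon monoxide ligands. The remaining sites carry H3 and the alkene, whose carbons C2 and C4 both face the metal. What happens here is a hydride shift from rhodium to the end carbon of a bound alkene. The alkene ends an arm: C2 carries two methylene groups leading to a nitrogen, and that nitrogen bears a phenyl ring with bromine on both carbons flanking the link, along with a five-membered ring holding two nitrogens. Across the step, C2 stays on Rh3 and C4 ends as a methyl group. The drawing fixes the atoms and leaves the geometry open. One arrangement of the ligands was computed. The remaining steps of the cycle were not calculated. Several questions remain. How does the alkene sit against the metal-hydrogen bond at the outset? At the start the alkene lies across the line from Rh3 to H3, so its turn is part of the climb. How far has H3 travelled at the transition state, and how much of its old bond survives? Rh3-H3 moves from 1.55 Å in the reactant form to 1.61 Å at the saddle point, and at the transition state C4-H3 is 1.62 Å, in the product form 1.09 Å. What holds the alkene carbons to the metal at that point? Rh3-C4 is 2.26 Å in the transition state, and Rh3-C2 is 2.15 Å at the saddle. What happens to the bond between the alkene carbons? In the reactant form C2-C4 is 1.39 Å, at the saddle point 1.42 Å, in the product form 1.53 Å. How do the four atoms Rh3, C2, C4 and H3 sit at the saddle? At the saddle point the angle C2-Rh3-H3 comes to 78°, and the angle Rh3-H3-C4 measures 89° at the saddle point. Energies come last, and first their origin. OrbMol v2 imitates ωB97M-V/def2-TZVPD, and a small network taught at this level on similar steps corrected the electronic energies. The electronic energies include no zero-point energy, while a hydrogen moves in this step. Gas-phase electronic energy is meant, counted from the starting minimum. The path passes through a saddle point 12.1 kcal/mol above the start. The path started from a single starting conformer. Counted from the start, the final form is 7.0 kcal/mol lower. The product form faces a return barrier of 19.1 kcal/mol.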